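We start with the ring of atoms in which the bonds change, and we write the step on the board as drawn: `CC(=O)/[CH:9]=[N+:2](/C)[O-:5].CO[C:7](C)=[CH2:1]>>CO[C@:7]1(C)[C@H:9](C(C)=O)[N:2](C)[O:5][CH2:1]1`. At the saddle point the reacting atoms form a ring of five: C9, N2, O5, C1 and C7. As drawn, from left to right, this step is a 1,3-dipolar cycloaddition of a nitrone to an alkene.

We go round the drawing. On the left, C9 carries a hydrogen and an acetyl group and is double-bonded to N2. N2 carries a methyl group and a formal positive charge, and O5 carries the formal negative charge. In the other molecule, C7 carries a methoxy group and a methyl group and is double-bonded to the methylene end, C1. Two bonds form: C9-C7 and O5-C1. C9-N2 drops to a single bond, and C7-C1 drops to a single bond. The saddle point we work with is the endo one, with the acetyl carbonyl group s-trans to the C9-N2 bond. Endo and exo go by the alkene's methyl group here, and not by its ether group.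

Now our questions. How high is this saddle point above the two separated molecules? What is the energy of the whole step? What does each other level give for these two numbers, and what is the shift?

We take the saddle point and the minima on both sides as optimised at B3LYP-D3(BJ)/def2-SVP, and each other level is a single point on those structures. The level is B3LYP-D3(BJ)/def2-SVP in the gas phase, the energies are given in electronic energy and a barrier is counted from the separated molecules, unless something else is named. We begin with a 17.8 kcal/mol barrier in electronic energy above the separated molecules at B3LYP-D3(BJ)/def2-SVP in the gas phase. For the whole step we write down a reaction energy of -20.0 kcal/mol in electronic energy between the separate, relaxed molecules of the two sides at B3LYP-D3(BJ)/def2-SVP in the gas phase.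

Now we hold the functional and change the basis set. Next on the board comes a 24.0 kcal/mol barrier in electronic energy above the separated molecules at B3LYP-D3(BJ)/def2-TZVP//B3LYP-D3(BJ)/def2-SVP in the gas phase. Beside it we write a reaction energy of -12.6 kcal/mol in electronic energy between the separate, relaxed molecules of the two sides at B3LYP-D3(BJ)/def2-TZVP//B3LYP-D3(BJ)/def2-SVP in the gas phase. Going from B3LYP-D3(BJ)/def2-SVP to B3LYP-D3(BJ)/def2-TZVP//B3LYP-D3(BJ)/def2-SVP, in electronic energy in the gas phase, raises the barrier, counted from the separated molecules, by 6.2 kcal/mol.

Then we hold that basis set and change the functional. The calculation now gives a 24.1 kcal/mol barrier in electronic energy above the separated molecules at ωB97M-V/def2-TZVP//B3LYP-D3(BJ)/def2-SVP in the gas phase. Beside it goes a reaction energy of -25.6 kcal/mol in electronic energy between the separate, relaxed molecules of the two sides at ωB97M-V/def2-TZVP//B3LYP-D3(BJ)/def2-SVP in the gas phase. Going from B3LYP-D3(BJ)/def2-SVP to ωB97M-V/def2-TZVP//B3LYP-D3(BJ)/def2-SVP, in electronic energy in the gas phase, raises the barrier, counted from the separated molecules, by 6.3 kcal/mol.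

The last entry differs from the geometry's own level in functional and in basis set alike. Here we have a 19.1 kcal/mol barrier in electronic energy above the separated molecules at M06-2X/6-31G(d)//B3LYP-D3(BJ)/def2-SVP in the gas phase. The whole step comes to a reaction energy of -30.8 kcal/mol in electronic energy between the separate, relaxed molecules of the two sides at M06-2X/6-31G(d)//B3LYP-D3(BJ)/def2-SVP in the gas phase. Going from B3LYP-D3(BJ)/def2-SVP to M06-2X/6-31G(d)//B3LYP-D3(BJ)/def2-SVP, in electronic energy in the gas phase, raises the barrier, counted from the separated molecules, by 1.3 kcal/mol.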